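Question: what barrier and what transition state belong to the step `O=[CH:1]O.C[N:7](C)[CH3:6]>>C[N:7](C)[C:1](=O)O.[CH4:6]`?

The forecaster pictured a four-centre exchange between two single bonds on seeing these structures. Partner A is `O=[CH:1]O`, which bears C1 and H1, and partner B is `C[N:7](C)[CH3:6]`, which bears C6 and N7. The drawn structures fix the bookkeeping: C1-H1 breaks, C6-N7 breaks, C6-H1 forms and N7-C1 forms. On the product side N7 is bonded to C1, which keeps both of its oxygens, and the former H1 is bonded to C6 in methane. The reacting atoms C1, H1, C6 and N7 form a ring of four atoms at the transition state.

The forecaster reasoned that both old bonds should break and both new bonds should form in one motion. It reasoned that exchanges of this kind between non-metal centres should be costly. H1 would have to travel between two carbons in a bent arrangement. N7-C1 would have to form at a poor angle to the best orbital directions at C1. The nitrogen of the tertiary amine was expected to be a good nucleophile, and that should lower the cost of forming N7-C1 relative to a generic alkyl exchange. The forecaster concluded that the barrier should be typical of uncatalysed four-centre exchanges.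

The forecaster judged that the two new bonds should both be stronger than the bonds they replace. It expected a moderately exothermic step, and it reasoned that the transition state should therefore lie roughly midway. H1 should be roughly shared between the two carbons, with C6-H1 stretched somewhat beyond a normal carbon-hydrogen bond. N7-C1 should be substantially developed and should stay far from a full bond.

Now to the calculation. The path has a single stage, and the saddle point carries a single imaginary frequency of 972i cm-1. For the energies, the level is ωB97M-V/def2-TZVP//B3LYP-D3(BJ)/def2-SVP in the gas phase and the energies are given in electronic energy, unless something else is named; a barrier is counted from the separated molecules. Across the whole step the calculation arrives at a reaction energy of -24.8 kcal/mol in electronic energy between the separate, relaxed molecules of the two sides at ωB97M-V/def2-TZVP//B3LYP-D3(BJ)/def2-SVP in the gas phase.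

The height of the climb is the next question. On the geometries optimised at B3LYP-D3(BJ)/def2-SVP, the saddle point's and those of the minima on both sides, the barrier in electronic energy above the separated molecules in the gas phase comes to 85.6 kcal/mol at B3LYP-D3(BJ)/def2-SVP, 94.0 kcal/mol at M06-2X/def2-TZVP and 93.3 kcal/mol at ωB97M-V/def2-TZVP. The blind forecast of 68.0 kcal/mol for the barrier in electronic energy above the separated molecules at ωB97M-V/def2-TZVP//B3LYP-D3(BJ)/def2-SVP in the gas phase came out 25.3 kcal/mol too low.

The distorted partners come next. The electronic distortion energy of partner B at B3LYP-D3(BJ)/def2-SVP in the gas phase, 83.3 kcal/mol, is larger than that of partner A, 33.0 kcal/mol. Between them the calculation places an electronic interaction energy of -30.6 kcal/mol between the two distorted partners at the transition state at B3LYP-D3(BJ)/def2-SVP in the gas phase.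

For the electrons and the bonds, the charges are IAO charges and the bond orders are of Wiberg's kind, in the IAO basis, at B3LYP-D3(BJ)/def2-SVP. Partner A has taken up 0.26 e of charge at the transition state, and partner B has given up 0.26 e of charge at the transition state. On the migrating atom the computed values are a charge of 0.12 e on H1 at the reactant end of the path and a charge of 0.05 e on H1 at the transition state. The nitrogen carries a charge of -0.22 e on N7 at the reactant end of the path and a charge of -0.17 e on N7 at the transition state.

The geometry is taken bond by bond. For the new bond to H1, the calculation has C6-H1 at 1.10 Å at the product end of the path and C6-H1 at 1.71 Å at the transition state. The forecast of 1.45 Å for C6-H1 came out 0.26 Å too short. The new bond at the carbonyl carbon stands at N7-C1 at 1.36 Å at the product end of the path and N7-C1 at 1.55 Å at the transition state. The forecast of 1.95 Å for N7-C1 came out 0.40 Å too long. Of the two bonds that break, the one at the carbonyl carbon has C1-H1 at 1.11 Å at the reactant end of the path and C1-H1 at 1.23 Å at the transition state. The one inside the amine has C6-N7 at 1.45 Å at the reactant end of the path and C6-N7 at 2.22 Å at the transition state.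

How far has each bond come at the saddle point? Among the bond orders, the bond order of C6-H1 at the transition state, 0.24, is smaller than that of N7-C1, 0.80, and the bond order of C1-H1 at the transition state, 0.63, is larger than that of C6-N7, 0.40. For the two bonds at the migrating hydrogen, C6-H1 has made 25% of its change in bond order at the transition state, and C1-H1 has made 30% of its change in bond order. Along the path C1-H1 and C6-H1 change together. In the imaginary mode, of the stretching of the four forming and breaking bonds in the imaginary mode, C6-H1 makes up 72%, and of the stretching of the four forming and breaking bonds in the imaginary mode, C1-H1 makes up 26%. For the two bonds at the nitrogen, N7-C1 has made 66% of its change in bond order at the transition state, and C6-N7 has made 61% of its change in bond order. N7-C1 is further along than C1-H1 at the transition state, and at the transition state, C6-N7 is further along than C6-H1. Looking at the step as a whole, the four forming and breaking bonds have made 45% of their change in bond order on average at the transition state. The blind forecast that the transition state would be central holds: this is a central transition state.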